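The reactant `C[SiH:1](C)[CH2:7][C:2](C1CCCC1)=[O:6]` has a silicon atom, Si1, that carries two methyl groups and one hydrogen, and its fourth bond runs to the methylene carbon C7. C7 bears two hydrogens and links Si1 to the carbonyl carbon C2. C2 carries the doubly bonded oxygen O6 and, as its third neighbour, a cyclopentyl group. That group is a saturated ring of five carbons with no substituent, joined through one ring carbon. The reaction as drawn is `C[SiH:1](C)[CH2:7][C:2](C1CCCC1)=[O:6]>>C[SiH:1](C)[O:6][C:2](C1CCCC1)=[CH2:7]`. The step drawn here, read from left to right, is a 1,3-shift of a silyl group from carbon to oxygen.

Four bonds change, all among the atoms Si1, C7, C2 and O6. In the reactant these four form a chain that runs from Si1 through C7 and C2 to O6, and its two ends, Si1 and O6, are unbonded. Si1-O6 forms, and Si1-C7 breaks in the same step. C7-C2 rises to a double bond, and C2-O6 drops to a single bond. The methyl groups and the hydrogen on Si1, the two hydrogens on C7 and the cyclopentyl group on C2 stay as drawn on both sides. The two structures are isomers, and neither bears a formal charge. The product `[CH2:7]=[C:2]([O:6][SiH:1](C)C)C1CCCC1` is a silyl enol ether: O6 now bridges Si1 and C2, and C7 is a terminal methylene carbon doubly bonded to C2.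

Gas phase, electronic energies, barriers from the reactant at its lowest located minimum; the geometries come from B3LYP-D3(BJ)/def2-SVP. This step's barrier reads 33.7 kcal/mol at B3LYP-D3(BJ)/def2-SVP and 30.4 kcal/mol at ωB97M-V/def2-TZVP, a move by -3.3 kcal/mol. Of its class 83 steps are computed alike: for them that move has a median of -3.5 kcal/mol, and eight of ten lie between -4.1 kcal/mol and -2.8 kcal/mol: this step lies inside that span. For a next step of this class computed alike: add the class's median to the barrier at B3LYP-D3(BJ)/def2-SVP and allow for 0.7 kcal/mol: in eight of ten or more of these steps the sum lay that near the barrier at ωB97M-V/def2-TZVP. For this step the sum is 30.2 kcal/mol and the barrier at ωB97M-V/def2-TZVP 30.4 kcal/mol: 0.2 kcal/mol apart, within the allowance; with nothing added the two barriers lie 3.3 kcal/mol apart; this step is itself among the 83 steps counted.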